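`CS[C:4](=[S:9])[O:3][CH2:8][CH2:7]c1ccc(Br)cc1>>CS[C:4]([SH:9])=[O:3].Brc1ccc([CH:7]=[CH2:8])cc1`

`CS[C:4](=[S:9])[O:3][CH2:8][CH2:7]CC#N>>CS[C:4]([SH:9])=[O:3].N#CC[CH:7]=[CH2:8]`

Taken from left to right as drawn, each of the two reactions is a Chugaev elimination.

The 4-bromophenyl member and the cyanomethyl member share the same core on the left-hand side: C4 carries a methylthio group, a double bond to S9 and a single bond to O3; O3 is bonded to the methylene carbon C8, and C8 to C7, which bears H7. Each left-hand side is one molecule and each right-hand side is two. One of the two is common to both members: C4 with its methylthio group, double-bonded to O3 and single-bonded to S9, which carries the former H7. The other is an alkene whose two double-bonded carbons are C7 and C8, and this product differs between the members. H7-S9 is a new bond. H7-C7 and C8-O3 are lost. C7-C8 rises to a double bond, O3-C4 rises to a double bond, and C4-S9 drops to a single bond. The one changed group is the substituent on C7: in the 4-bromophenyl member, a benzene ring with bromine para to C7; in the cyanomethyl member, a methylene carrying a cyano group. On each side it stands directly on C7, an atom whose bonds change, and next to C8.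

At neither level is a structure relaxed again: reactants and products stand as optimised at B3LYP-D3(BJ)/def2-SVP; the four reaction energies are electronic energies, computed for the gas phase; lower means further towards the negative; at 1.0 kcal/mol or less apart, two reaction energies are too close to call; for both members the reaction energy is taken between the separate, relaxed molecules of the two sides, right-hand side less left-hand side.

Taken at M06-2X/def2-TZVP, the reaction energy is 12.1 kcal/mol in the 4-bromophenyl member's case and 13.9 kcal/mol in the cyanomethyl member's, so that the 4-bromophenyl member lies 1.8 kcal/mol lower.

At ωB97M-V/def2-TZVP, 11.0 kcal/mol is computed as the reaction energy of the 4-bromophenyl member, 12.6 kcal/mol as that of the cyanomethyl member; the two differ by 1.6 kcal/mol, with the 4-bromophenyl member the lower.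

Subtracting the 4-bromophenyl member's reaction energy from the cyanomethyl member's gives the energy of a formal exchange: the cyanomethyl member's reaction forwards, the 4-bromophenyl member's backwards.

On going from M06-2X/def2-TZVP to ωB97M-V/def2-TZVP the reaction energy of the 4-bromophenyl member shifts by -1.1 kcal/mol, the one of the cyanomethyl member by -1.3 kcal/mol; the difference between the two changes by 0.2 kcal/mol, from +1.8 kcal/mol to +1.6 kcal/mol.

In this class, where 123 pairs of 139 reactions are counted, the median shift of a reaction energy is 0.8 kcal/mol in size, the median change of a difference 0.2 kcal/mol; eight in ten differences change by 0.5 kcal/mol or less; ranking is possible at M06-2X/def2-TZVP for 95 pairs: at ωB97M-V/def2-TZVP the ranking comes out the same in 88, opposite in none, too close to call in 7; this pair is one of the pairs counted for the class.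

Given a further pair from this class, the difference at M06-2X/def2-TZVP is kept as the estimate at ωB97M-V/def2-TZVP, with 0.5 kcal/mol either way covering eight cases out of ten; the ranking is kept in 88 of 95 ranked pairs; single reaction energies are shifted at least twice as much, 0.8 kcal/mol against 0.2 kcal/mol in the median; the counts compare one setting with the other and give no verdict on either level.

Carried over unchanged, this pair's difference would be off by 0.2 kcal/mol, within the 0.5 kcal/mol allowed; at M06-2X/def2-TZVP as at ωB97M-V/def2-TZVP, the lower reaction energy belongs to the 4-bromophenyl member.

How often such an estimate holds was counted on some computed cases of the class; for further cases it may hold less often.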